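I start with what is drawn. The oxazol-2-yl member reads `O=c1o[cH:9][cH:1][cH:2][c:6]1C(F)(F)F.c1coc([C:3]#[CH:5])n1>>O=C1O[C@@H:9]2[CH:1]=[CH:2][C@@:6]1(C(F)(F)F)[C:3](c1ncco1)=[CH:5]2`. The ring `O=c1o[cH:9][cH:1][cH:2][c:6]1C(F)(F)F` carries a trifluoromethyl group on C6. C6 also holds the carbonyl carbon. C9 sits next to the ring oxygen. These are the two ring atoms that react. The alkyne `[CH:5]#[C:3]c1ncco1` brings C3 and C5, and its oxazol-2-yl ring sits on C3. The other member takes `[CH:3]#[CH:5]` as its partner, with hydrogen on C3. That is the one change. It sits directly on a reacting atom. Now the bonds. C6-C3 forms. C9-C5 forms. C2-C1 rises to a double bond. C6-C2 drops to a single bond. C1-C9 drops to a single bond. C3-C5 drops from a triple to a double bond.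

What should the ring on C3 do? The forecaster reasoned that the bare alkyne would be a poor partner. The forecaster reasoned that the oxazol-2-yl ring would conjugate with the triple bond and make it more polarizable. The forecaster expected some cost where the substituted C3 meets the trifluoromethyl carbon C6. The forecaster judged that conjugation would outweigh that cost. It expected the oxazol-2-yl member to have the lower barrier, and it guessed a gap of its own between the two.

Barriers are counted from the separated molecules; unless something else is named they are given in electronic energy, in the gas phase, at ωB97M-V/def2-TZVP//B3LYP-D3(BJ)/def2-SVP. The blind forecast that the oxazol-2-yl member would have the lower barrier does not hold: the barrier in electronic energy above the separated molecules at ωB97M-V/def2-TZVP//B3LYP-D3(BJ)/def2-SVP in the gas phase for the hydrogen member, 22.2 kcal/mol, is lower than that for the oxazol-2-yl member, 24.4 kcal/mol. On the size, the blind forecast of 2.5 kcal/mol for the gap by which the oxazol-2-yl member would lie below the other, both barriers taken in electronic energy above the separated molecules at ωB97M-V/def2-TZVP//B3LYP-D3(BJ)/def2-SVP in the gas phase, came out 4.7 kcal/mol too large. In the calculation, the barrier in electronic energy above the separated molecules at ωB97M-V/def2-TZVP//B3LYP-D3(BJ)/def2-SVP in the gas phase of the oxazol-2-yl member lies 2.2 kcal/mol above that of the hydrogen member.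

I accept that and go to the transition states, one bond at a time. I begin with C6-C3. It ends on C3, the carbon with the varied group. C6-C3 at the transition state of the oxazol-2-yl member, 2.81 Å, is longer than that bond at the transition state of the hydrogen member, 2.30 Å. By bond order is meant the Wiberg bond order in the IAO basis, at B3LYP-D3(BJ)/def2-SVP. How far has C6-C3 come? The share of its change in bond order that C6-C3 has made at the transition state of the hydrogen member, 31%, is larger than that at the transition state of the oxazol-2-yl member, 16%.

Now C9-C5, at the other end of the alkyne. C9-C5 at the transition state of the oxazol-2-yl member, 1.91 Å, is shorter than that bond at the transition state of the hydrogen member, 2.14 Å. The share of its change in bond order that C9-C5 has made at the transition state of the hydrogen member, 38%, is smaller than that at the transition state of the oxazol-2-yl member, 51%.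

Next I look inside each member and set its two bonds against each other. C6-C3 at the transition state of the oxazol-2-yl member, 2.81 Å, is longer than C9-C5, 1.91 Å. At the transition state of the oxazol-2-yl member, C6-C3 is less advanced than C9-C5. Then the hydrogen member: C9-C5 at the transition state of the hydrogen member, 2.14 Å, is shorter than C6-C3, 2.30 Å. Where on the path do the two saddle points stand? The transition state is early in both members.

Where does each step end? The reaction energy in electronic energy between the separate, relaxed molecules of the two sides at ωB97M-V/def2-TZVP//B3LYP-D3(BJ)/def2-SVP in the gas phase for the oxazol-2-yl member, -39.2 kcal/mol, is higher than that for the hydrogen member, -40.6 kcal/mol.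

I look once more at the two barriers, this time at the geometry's own method. The barrier in electronic energy above the separated molecules at B3LYP-D3(BJ)/def2-SVP in the gas phase for the hydrogen member, 17.9 kcal/mol, is higher than that for the oxazol-2-yl member, 16.3 kcal/mol.

And the C6-C3 distance beside the barrier?

In this pair the lower barrier in electronic energy above the separated molecules at ωB97M-V/def2-TZVP//B3LYP-D3(BJ)/def2-SVP in the gas phase goes with the shorter C6-C3 distance at the transition state.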